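The nitrone `C/[N+:7]([O-:6])=[CH:2]/c1cccc(Cl)c1` carries a methyl group on N7 and a meta-chlorophenyl group on C2, and its O6 bears the formal negative charge. The alkyne `FC[C:3]#[CH:4]` has a fluoromethyl group on C3, while C4 is the terminal carbon and bears a hydrogen. The two partners join to give `C[N:7]1[O:6][CH:4]=[C:3](CF)[C@H:2]1c1cccc(Cl)c1`. The step drawn here, read from left to right, is a 1,3-dipolar cycloaddition of a nitrone to an alkyne. C2-C3 and O6-C4 are the new bonds, C2-N7 drops to a single bond, and C3-C4 is a double bond in the product. The product ring has five atoms: N7, O6, C4, C3 and C2.

The forecaster reasoned that the fluoromethyl group would lower the alkyne orbitals a little and help the interaction with the filled orbital of the nitrone. It reasoned that the aryl group would stabilise the dipole by conjugation and that the barrier would go up as C2 pyramidalised. The forecaster expected a further small cost from forming the new carbon-carbon bond at the substituted carbon C3. For the overall energy, the forecaster reasoned that two pi bonds would be traded for two sigma bonds. It thought an alkyne would release more energy than an alkene, because the product would keep a double bond. It expected the weak nitrogen-oxygen bond in the ring to offset part of that gain.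

Here the level is ωB97M-V/def2-TZVP//B3LYP-D3(BJ)/def2-SVP in the gas phase, energies are told in electronic energy and a barrier is measured from the separated molecules, save where something else is named. The climb to the saddle point comes out as an 11.4 kcal/mol barrier above the separated molecules, in electronic energy at ωB97M-V/def2-TZVP//B3LYP-D3(BJ)/def2-SVP in the gas phase. The blind forecast of 15.0 kcal/mol for the barrier in electronic energy above the separated molecules at ωB97M-V/def2-TZVP//B3LYP-D3(BJ)/def2-SVP in the gas phase proved 3.6 kcal/mol too high.

That figure is one of several for the same saddle point. The vibrational ground level enters first, with a 12.5 kcal/mol barrier above the separated molecules, in electronic energy with zero-point energy at ωB97M-V/def2-TZVP//B3LYP-D3(BJ)/def2-SVP in the gas phase. Next in the sequence stands an 11.9 kcal/mol barrier above the separated molecules, in enthalpy at ωB97M-V/def2-TZVP//B3LYP-D3(BJ)/def2-SVP in the gas phase. The thermal treatment then gives a 25.4 kcal/mol barrier above the separated molecules, in free energy (harmonic, 1 atm) at ωB97M-V/def2-TZVP//B3LYP-D3(BJ)/def2-SVP in the gas phase. Grimme's treatment of low modes places the entropy of each vibration between that of a harmonic oscillator and that of a free rotor, closer to the rotor the softer the vibration, while zero-point energy and enthalpy stay harmonic. With that treatment the calculation reports a 26.0 kcal/mol barrier above the separated molecules, in free energy (low modes after Grimme, 1 atm) at ωB97M-V/def2-TZVP//B3LYP-D3(BJ)/def2-SVP in the gas phase. Turning to the standard state leaves a 23.5 kcal/mol barrier above the separated molecules, in free energy (harmonic, 1 M) at ωB97M-V/def2-TZVP//B3LYP-D3(BJ)/def2-SVP in the gas phase. The corresponding figure for the treatment just described is a 24.1 kcal/mol barrier above the separated molecules, in free energy (low modes after Grimme, 1 M) at ωB97M-V/def2-TZVP//B3LYP-D3(BJ)/def2-SVP in the gas phase.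

What remains is where the step leads. The path ends with a reaction energy of -42.5 kcal/mol between the minima at the two ends of the path, in electronic energy at ωB97M-V/def2-TZVP//B3LYP-D3(BJ)/def2-SVP in the gas phase. The geometry method gives a reaction energy of -38.8 kcal/mol between the minima at the two ends of the path, in electronic energy at B3LYP-D3(BJ)/def2-SVP in the gas phase. The third figure is a reaction energy of -49.9 kcal/mol between the separate, relaxed molecules of the two sides, in electronic energy at ωB97M-V/def2-TZVP//B3LYP-D3(BJ)/def2-SVP in the gas phase. On the energy of the whole step, the blind forecast of -45.0 kcal/mol for the reaction energy in electronic energy between the separate, relaxed molecules of the two sides at ωB97M-V/def2-TZVP//B3LYP-D3(BJ)/def2-SVP in the gas phase proved 4.9 kcal/mol too high.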